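For this step, how high is the barrier at each level of theory applied to one set of optimised structures, and how far does each number lie from the one at the level of the geometry?

Six atoms make up the ring in which the bonds change at the saddle point of `FC(F)(F)/[CH:1]=[CH:2]/[CH:7]=[CH2:3].c1cncc(C[CH:4]=[O:8])c1>>FC(F)(F)[C@@H:1]1[CH:2]=[CH:7][CH2:3][O:8][C@H:4]1Cc1cccnc1`: C1, C2, C7, C3, O8 and C4. As drawn, from left to right, this step is a hetero-Diels-Alder reaction of a diene with a heterodienophile. C1 carries the trifluoromethyl group, and C4 is the aldehyde carbon, joined through a methylene link to the pyridine ring. C1-C4 forms and C3-O8 forms, so two new bonds close the product ring. C2-C7 rises to a double bond. C1-C2 and C7-C3 each drop to a single bond, and C4-O8 drops to a single bond. The transition state of this step is exo.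

The saddle point and the minima on both sides were optimised at B3LYP-D3(BJ)/def2-SVP in the gas phase. Every other level here is a single point on those structures. What barrier does each level give, what reaction energy, and how far does each barrier lie from the one at the geometry's own level?

Unless the sentence names something else, read every energy as electronic energy at B3LYP-D3(BJ)/def2-SVP in the gas phase and every barrier as measured from the separated molecules. The geometry's own level gives the step a 17.1 kcal/mol barrier in electronic energy above the separated molecules at B3LYP-D3(BJ)/def2-SVP in the gas phase. The single points then run one level after another, and the calculation opens that series with a 27.4 kcal/mol barrier in electronic energy above the separated molecules at B3LYP/6-31G(d)//B3LYP-D3(BJ)/def2-SVP in the gas phase. The next level in line yields a 15.9 kcal/mol barrier in electronic energy above the separated molecules at PBE0-D3(BJ)/def2-SVP//B3LYP-D3(BJ)/def2-SVP in the gas phase. After it stands a 24.4 kcal/mol barrier in electronic energy above the separated molecules at M06-2X/def2-TZVP//B3LYP-D3(BJ)/def2-SVP in the gas phase. Another single point puts the step at a 24.3 kcal/mol barrier in electronic energy above the separated molecules at ωB97M-V/def2-TZVP//B3LYP-D3(BJ)/def2-SVP in the gas phase. The series closes with a 23.9 kcal/mol barrier in electronic energy above the separated molecules at ωB97X-D/6-311+G(d,p)//B3LYP-D3(BJ)/def2-SVP in the gas phase.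

Now the reaction energies, in the same order of levels. The step from the two molecules to the ring has a -29.8 kcal/mol reaction energy in electronic energy between the separate, relaxed molecules of the two sides at B3LYP-D3(BJ)/def2-SVP in the gas phase. Next comes a -20.5 kcal/mol reaction energy in electronic energy between the separate, relaxed molecules of the two sides at B3LYP/6-31G(d)//B3LYP-D3(BJ)/def2-SVP in the gas phase. The following single point yields a -37.9 kcal/mol reaction energy in electronic energy between the separate, relaxed molecules of the two sides at PBE0-D3(BJ)/def2-SVP//B3LYP-D3(BJ)/def2-SVP in the gas phase. After it stands a -29.5 kcal/mol reaction energy in electronic energy between the separate, relaxed molecules of the two sides at M06-2X/def2-TZVP//B3LYP-D3(BJ)/def2-SVP in the gas phase. The calculation continues with a -29.4 kcal/mol reaction energy in electronic energy between the separate, relaxed molecules of the two sides at ωB97M-V/def2-TZVP//B3LYP-D3(BJ)/def2-SVP in the gas phase. The series closes with a -28.7 kcal/mol reaction energy in electronic energy between the separate, relaxed molecules of the two sides at ωB97X-D/6-311+G(d,p)//B3LYP-D3(BJ)/def2-SVP in the gas phase.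

What remains is the distance of each barrier from the geometry's own level, again in the same order. With B3LYP-D3(BJ)/def2-SVP as the reference, B3LYP/6-31G(d)//B3LYP-D3(BJ)/def2-SVP gives a barrier, counted from the separated molecules, that is 10.3 kcal/mol higher, in electronic energy in the gas phase. Next, with B3LYP-D3(BJ)/def2-SVP as the reference, PBE0-D3(BJ)/def2-SVP//B3LYP-D3(BJ)/def2-SVP gives a barrier, counted from the separated molecules, that is 1.2 kcal/mol lower, in electronic energy in the gas phase. For the following level, with B3LYP-D3(BJ)/def2-SVP as the reference, M06-2X/def2-TZVP//B3LYP-D3(BJ)/def2-SVP gives a barrier, counted from the separated molecules, that is 7.3 kcal/mol higher, in electronic energy in the gas phase. Then, with B3LYP-D3(BJ)/def2-SVP as the reference, ωB97M-V/def2-TZVP//B3LYP-D3(BJ)/def2-SVP gives a barrier, counted from the separated molecules, that is 7.2 kcal/mol higher, in electronic energy in the gas phase. Finally, with B3LYP-D3(BJ)/def2-SVP as the reference, ωB97X-D/6-311+G(d,p)//B3LYP-D3(BJ)/def2-SVP gives a barrier, counted from the separated molecules, that is 6.8 kcal/mol higher, in electronic energy in the gas phase.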